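The bonds to make and the bond to break run between the named atoms of `[CH-:8]=[N+:3]=[CH2:2].C[CH3:5]>>C[CH2:5][CH2:2][N:3]=[CH2:8]`. What changes in this step is this: a carbon-carbon bond forms, a carbon-hydrogen bond forms, a carbon-hydrogen bond breaks and a carbon-nitrogen double bond becomes a single bond; the class of this step holds steps that start from two molecules, taken from a public data set and computed anew, that share one pattern of such changes with it. Of a structure only the changing bonds, and which of them have an atom in common, decide on membership; 9 non-hydrogen atoms is the largest member's size. C5-C2 and C8-H5 have to be made, and C5-H5 has to be broken. One molecule, `[CH-:8]=[N+:3]=[CH2:2]`, is an open chain of three heavy atoms, C8, N3 and C2, joined by two double bonds. N3 in the middle carries a formal positive charge. C8 at one end carries a formal negative charge and a single hydrogen, and C2 at the other end is a methylene end with two hydrogens and no formal charge. The other molecule, `C[CH3:5]`, is ethane. C5 is one of its two methyl carbons, H5 is one of the three hydrogens on C5, and the second methyl group is the only other neighbour of C5. H5 passes from C5 to C8, and C5 takes up C2 as its new neighbour. The C2-N3 bond drops to a single bond. The product, `[CH2:8]=[N:3][CH2:2][CH2:5]C`, is an imine with a propyl group on N3: C8 now bears two hydrogens, C2 and C5 are methylene groups in a new three-carbon chain, and both formal charges are gone. Both barriers are electronic energies in the gas phase, counted from the separated molecules, on geometries from B3LYP-D3(BJ)/def2-SVP. -1.2 kcal/mol: by so much this step's barrier moves from M06-2X/def2-TZVP, 43.1 kcal/mol, to ωB97M-V/def2-TZVP, 41.9 kcal/mol. The 54 steps of its class computed alike show -1.4 kcal/mol in the median for that change, eight of ten between -2.1 kcal/mol and -0.5 kcal/mol: this step lies inside that span. For a next step of this class computed alike, add the class's median to its barrier at M06-2X/def2-TZVP and allow 0.9 kcal/mol either way for the barrier at ωB97M-V/def2-TZVP: it held in eight of ten or more of these steps. Taken as it is, this step's barrier at M06-2X/def2-TZVP misses the one at ωB97M-V/def2-TZVP by 1.2 kcal/mol; with the median added it reads 41.7 kcal/mol and misses by 0.2 kcal/mol: within the allowance. This step is one of the 54 steps counted.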